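Let us start with what sits on the board. Here is the dipole, `O=C1CC[N+:5](=[CH2:7])[N-:1]1`, and here is the alkene, `CCC[CH:6]=[CH2:2]`. N1 carries the formal negative charge, and it sits next to the carbonyl carbon of the ring. N5 carries the formal positive charge, it is bonded to N1, and it holds the exocyclic methylene C7 by a double bond. On the alkene we see C2, a bare methylene end, and C6, which bears the propyl group.

The ends of the dipole are N1 and C7, and the ends of the alkene are C2 and C6, so we stand at a fork. We can join C6 to N1 and C2 to C7, which is `O=C1CC[N+:5](=[CH2:7])[N-:1]1.CCC[CH:6]=[CH2:2]>>CCC[C@H:6]1[N:1]2C(=O)CC[N:5]2[CH2:7][CH2:2]1`. Or we can join C6 to C7 and C2 to N1, which is `O=C1CC[N+:5](=[CH2:7])[N-:1]1.CCC[CH:6]=[CH2:2]>>CCC[C@H:6]1[CH2:7][N:5]2CCC(=O)[N:1]2[CH2:2]1`. In both pairings C7-N5 drops to a single bond, and the alkene bond between C2 and C6 drops to a single bond as well. Each pairing comes in an exo and an endo form, and that gives us four paths. The exo and endo substituted carbon at nitrogen paths share one drawn product, `CCC[C@@H:6]1[CH2:2][CH2:7][N:5]2CCC(=O)[N:1]12`. The endo substituted carbon at carbon path ends at `CCC[C@H:6]1[CH2:7][N:5]2CCC(=O)[N:1]2[CH2:2]1`, and the exo substituted carbon at carbon path ends at `CCC[C@@H:6]1[CH2:7][N:5]2CCC(=O)[N:1]2[CH2:2]1`. These two products are mirror images as drawn, and each path gives both of them.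

What should the structures tell us before any energy is on the board? The forecaster reasoned that the governing contact would be the filled orbital of the plain alkene with the empty orbital of the dipole, a neutral zwitterion that it mistakenly called cationic. It reasoned that the empty orbital would be largest at C7 and that the filled one would be largest at C2. The forecaster expected the best overlap from C7-C2, and it expected N1 to bond to C6. It reasoned that N1 would be the nucleophilic end of the dipole and that C6 would be the accepting end of the alkene. The forecaster expected a mismatch of coefficients and polarity for C7 with C6, and it expected those two paths to lie above the other two. It thought that endo would push the propyl group over the ring and its carbonyl at a cost in repulsion. It expected exo below endo within each pairing, with a gap smaller than the gap between the pairings.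

For the energies, the level is ωB97M-V/def2-TZVP//B3LYP-D3(BJ)/def2-SVP in the gas phase, the energies are given in electronic energy and a barrier is counted from the separated molecules, unless something else is named. The blind forecast that the barriers would rise in the order the exo substituted carbon at nitrogen path, the endo substituted carbon at nitrogen path, the exo substituted carbon at carbon path and the endo substituted carbon at carbon path holds as far as the calculation tells them apart: in rising order of the barrier in electronic energy above the separated molecules at ωB97M-V/def2-TZVP//B3LYP-D3(BJ)/def2-SVP in the gas phase: the exo substituted carbon at nitrogen path, 7.9 kcal/mol; the endo substituted carbon at nitrogen path, 9.5 kcal/mol; the exo substituted carbon at carbon path, 10.9 kcal/mol, and the endo substituted carbon at carbon path, 11.9 kcal/mol, about the same.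

We now walk each path to its transition state. Bond orders are Wiberg bond orders in the IAO basis, at B3LYP-D3(BJ)/def2-SVP. How far have the new bonds come? The transition state is early in all four paths. Take the bonds one by one: C7-C2 stands at 39% of its change in bond order at the transition state of the exo substituted carbon at nitrogen path, and N1-C6 stands at 27% of its change in bond order. That saddle point has a synchronicity of 0.81 at the transition state of the exo substituted carbon at nitrogen path. Now we cross the fork to C7-C6: C7-C6 stands at 41% of its change in bond order at the transition state of the endo substituted carbon at carbon path, and N1-C2 stands at 31% of its change in bond order. Its saddle point has a synchronicity of 0.87 at the transition state of the endo substituted carbon at carbon path. Back across the fork, we look at the endo form of the pairing of C6 with N1: C7-C2 stands at 41% of its change in bond order at the transition state of the endo substituted carbon at nitrogen path, and N1-C6 stands at 26% of its change in bond order. This transition state has a synchronicity of 0.78 at the transition state of the endo substituted carbon at nitrogen path. The remaining path gets its two forming bonds in one figure: on average the two forming bonds stand at 35% of their change in bond order at the transition state of the exo substituted carbon at carbon path, and the same saddle point has a synchronicity of 0.86 at the transition state of the exo substituted carbon at carbon path.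

Now we set the two paths that make the same bonds side by side. The exo substituted carbon at nitrogen path is favoured over the endo substituted carbon at nitrogen path, of the paths computed, and the barrier in electronic energy above the separated molecules at ωB97M-V/def2-TZVP//B3LYP-D3(BJ)/def2-SVP in the gas phase of the endo substituted carbon at nitrogen path lies 1.6 kcal/mol above that of the exo substituted carbon at nitrogen path. Across the fork, the barrier in electronic energy above the separated molecules at ωB97M-V/def2-TZVP//B3LYP-D3(BJ)/def2-SVP in the gas phase of the exo substituted carbon at carbon path lies 3.0 kcal/mol above that of the exo substituted carbon at nitrogen path. In the same comparison, the barrier in electronic energy above the separated molecules at ωB97M-V/def2-TZVP//B3LYP-D3(BJ)/def2-SVP in the gas phase of the endo substituted carbon at carbon path lies 4.0 kcal/mol above that of the exo substituted carbon at nitrogen path.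

Now the products. In rising order of the reaction energy in electronic energy between the separate, relaxed molecules of the two sides at ωB97M-V/def2-TZVP//B3LYP-D3(BJ)/def2-SVP in the gas phase: the endo substituted carbon at nitrogen path, -46.9 kcal/mol, and the exo substituted carbon at nitrogen path, -46.9 kcal/mol, about the same; the endo substituted carbon at carbon path, -45.2 kcal/mol, and the exo substituted carbon at carbon path, -45.2 kcal/mol, about the same. Does the reaction energy go along with the barrier here? Among the four paths, in every pair that differs in both, the lower barrier in electronic energy above the separated molecules at ωB97M-V/def2-TZVP//B3LYP-D3(BJ)/def2-SVP in the gas phase goes with the lower reaction energy between the separate, relaxed molecules of the two sides; in one further pair the barrier differs though the reaction energy does not.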